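Bonds to make and break in `COC(=O)[c:2]1nc[cH:5][n:1][n:3]1.Br[C:6]#[CH:9]>>COC(=O)[c:2]1nc[cH:5][c:6](Br)[cH:9]1.[N:1]#[N:3]`: C2-C9 and C5-C6 form, C2-N3 and N1-C5 break. The step drawn here, read from left to right, is a Diels-Alder reaction of a triazine or pyridazine with an alkyne in which dinitrogen leaves in the same kinetic step. From the saddle point the path followed at this level leads down to the aromatic ring and dinitrogen and passes the bicyclic adduct's geometry without stopping at a minimum. On the left stands a six-membered ring of three carbons and three nitrogens, a triazine. N1 and N3 are neighbours in it; C2 sits between N3 and the unlabelled ring nitrogen, and C5 between N1 and the unlabelled ring carbon. C2 carries a methyl ester group and C5 a hydrogen. Its partner is bromoacetylene, two carbons joined by a triple bond, with bromine on C6 and hydrogen on C9. On the right stand two molecules. N1 and N3 make up dinitrogen, a triple bond between the two atoms. The other molecule is a pyridine whose six-membered ring has the sequence C2, the unlabelled nitrogen, the unlabelled carbon, C5, C6, C9. C9 stands between the ester-bearing C2 and the bromine-bearing C6, and C6-C9 is a ring bond on this side. The geometries come from B3LYP-D3(BJ)/def2-SVP and stay the same at both levels; electronic energies in the gas phase are used throughout; reaction energies are differences between the separate, relaxed molecules of the two sides. The reaction energy of this step is -111.2 kcal/mol at B3LYP-D3(BJ)/def2-SVP, -113.1 kcal/mol at ωB97M-V/def2-TZVP: a shift of -1.9 kcal/mol. Within the class, over 156 counted steps, the shift has a median of -2.1 kcal/mol, eight of ten from -3.2 kcal/mol to -1.1 kcal/mol; this step is among those counted and lies inside that span. With a further step of this class in hand, the class's rule gives that step's reaction energy at ωB97M-V/def2-TZVP as the one at B3LYP-D3(BJ)/def2-SVP less 2.1 kcal/mol, usually to within 1.1 kcal/mol, that span's farthest reach from its median; what the margin covers is the shift's spread among the counted steps, not the error of either level. For this step the rule yields -111.2 kcal/mol less 2.1 kcal/mol, that is -113.3 kcal/mol, against -113.1 kcal/mol at ωB97M-V/def2-TZVP; the difference, 0.2 kcal/mol, is inside the margin.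

How often such an estimate holds was counted on some computed cases of the class; for further cases it may hold less often.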